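Let us start with what is drawn on the board. `C1C[C:8](=[CH2:9])[C:4]1=[CH2:7]` has two methylene ends, C7 on C4 and C9 on C8, and C4 and C8 are neighbours in a four-membered ring. `O=C(C(F)(F)F)[CH:5]=[CH2:3]` has a bare methylene end at C3, and its other alkene carbon, C5, carries a carbonyl group that bears a trifluoromethyl group. C7, C9 and C3 each hold two hydrogens, and the one substituent on these four reacting ends stands on C5.

The reaction we want to follow is `C1C[C:8](=[CH2:9])[C:4]1=[CH2:7].O=C(C(F)(F)F)[CH:5]=[CH2:3]>>O=C(C(F)(F)F)[C@@H:5]1[CH2:9][C:8]2=[C:4](CC2)[CH2:7][CH2:3]1`. Two bonds form, C7-C3 and C9-C5. C4-C8 rises to a double bond, while C7-C4, C8-C9 and C3-C5 each drop to a single bond. At the transition state the reacting atoms form a ring of six atoms. The fork is one of name: both paths change the same bonds, both have the carbonyl group s-cis to the reacting C3-C5 double bond, and one is the endo path, ending in `O=C([C@H]1CCC2=C(CC2)C1)C(F)(F)F`, the other the exo path, ending in `O=C([C@@H]1CCC2=C(CC2)C1)C(F)(F)F`. These products are mirror images, and the hand drawn is arbitrary, as each path gives both.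

What should separate the paths? The forecaster reasoned that C7 and C9 would be equivalent ends, and that any discrimination would come from the acyl group on C5. In the endo arrangement the forecaster pictured the carbonyl carbon above C4 and C8 with its empty orbital overlapping the developing pi system. It expected that overlap to be lost in the exo arrangement. The forecaster thought that the trifluoromethyl group would point away from the reacting face, and that the penalty for the endo arrangement would be small. It reasoned that attraction between the trifluoromethyl group and the cyclobutane ring should help the endo arrangement, while the exo arrangement would gain only slight relief of eclipsing at C9. The forecaster expected that the endo path would have the lower barrier, and that a clear gap would separate the two paths.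

What follows is electronic energy at ωB97M-V/def2-TZVP on geometries from B3LYP-D3(BJ)/def2-SVP in the gas phase wherever nothing else is named, with each barrier counted from the separated molecules. As for the ordering of the two barriers, the blind forecast that the endo path would have the lower barrier holds: the barrier in electronic energy above the separated molecules at ωB97M-V/def2-TZVP//B3LYP-D3(BJ)/def2-SVP in the gas phase on the exo path, 13.5 kcal/mol, is higher than that on the endo path, 9.7 kcal/mol. The blind forecast of 1.2 kcal/mol for the gap by which the endo path would lie below the other, both barriers taken in electronic energy above the separated molecules at ωB97M-V/def2-TZVP//B3LYP-D3(BJ)/def2-SVP in the gas phase, came out 2.6 kcal/mol too small.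

In the calculation, the barrier in electronic energy above the separated molecules at ωB97M-V/def2-TZVP//B3LYP-D3(BJ)/def2-SVP in the gas phase of the exo path lies 3.8 kcal/mol above that of the endo path. The endo path is favoured over the exo path, of the paths computed.

What sets the two saddle points apart? We put their bonds and atoms side by side. The charges are IAO charges and the bond orders are of Wiberg's kind, in the IAO basis, at B3LYP-D3(BJ)/def2-SVP. For the new bonds and the four atoms that make them, the two paths are about the same in the share of its change in bond order that C7-C3 has made, the share of its change in bond order that C9-C5 has made, the charge on C7, the charge on C9, the charge on C3 and the charge on C5, all at the transition state. Where does each saddle point stand along its own path? The transition state is early in both paths. Now the pair of new bonds within each path: at the endo transition state, C7-C3 is further along than C9-C5, and C7-C3 is further along than C9-C5 at the exo transition state.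

Turning to the products, the reaction energy in electronic energy between the separate, relaxed molecules of the two sides at ωB97M-V/def2-TZVP//B3LYP-D3(BJ)/def2-SVP in the gas phase on the endo path, -45.2 kcal/mol, and that on the exo path, -45.2 kcal/mol, are about the same. Finally, for the same two saddle points, the barrier in electronic energy above the separated molecules at B3LYP-D3(BJ)/def2-SVP in the gas phase on the exo path, 5.3 kcal/mol, is higher than that on the endo path, 1.2 kcal/mol.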